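`C[C@H:2]1[NH:8][CH2:9][C@@H:3]1N`

A methyl group sits on C2 and an amino group on C3, the two neighbouring ring carbons in the step `C[C@H:2]1[NH:8][CH2:9][C@@H:3]1N>>C/[CH:2]=[CH:3]/N.[NH:8]=[CH2:9]`. A class means here the same pattern of bonds that form, break or change their order, between the same elements; its members are steps of two public data sets, computed anew.

The starting material, `C[C@H:2]1[NH:8][CH2:9][C@@H:3]1N`, is an azetidine: a saturated ring of four atoms, three carbons and one nitrogen. Going round the ring, C2 is bonded to N8, N8 to C9, C9 to C3, and C3 back to C2. N8 is a secondary amine nitrogen and carries one hydrogen. C9 is a methylene carbon with two hydrogens and no substituent. C2 and C3 each carry one hydrogen beside their substituent, and both are stereocentres as drawn. The methyl group and the amino group stay outside the ring, and the bonds that attach them stay in place.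

One molecule goes in and two come out. The ring is cut across at two opposite bonds: C3-C9 breaks and C2-N8 breaks. The other two ring bonds stay, and each of them changes its order: C3-C2 rises to a double bond, and C9-N8 rises to a double bond. As drawn, every hydrogen stays on the atom that held it. At the saddle point, the reacting atoms C2, C3, C9 and N8 form a ring of four atoms.

One product is the enamine `C/[CH:2]=[CH:3]/N`, whose new carbon-carbon double bond carries the methyl group at C2 and the amino group at C3, drawn trans to each other. The other is the imine `C=N`, with a new carbon-nitrogen double bond between the methylene carbon and the nitrogen.

The geometries come from B3LYP-D3(BJ)/def2-SVP; the barriers, electronic energies in the gas phase, count from the minimum at the reactant end of the path. From M06-2X/def2-TZVP to ωB97M-V/def2-TZVP this step's barrier goes from 81.5 kcal/mol to 83.0 kcal/mol: by +1.5 kcal/mol. The class's own record, 85 steps computed alike: a median move of +0.6 kcal/mol, eight of ten from -0.3 kcal/mol to +1.7 kcal/mol: this step lies inside that span. A next step of this class computed alike: its barrier at M06-2X/def2-TZVP plus the class's median, give or take 1.1 kcal/mol, is what to expect at ωB97M-V/def2-TZVP: it held in eight of ten or more of these steps. This step's own sum, 82.1 kcal/mol, misses its barrier at ωB97M-V/def2-TZVP by 0.9 kcal/mol: within the allowance; without the median added the miss is 1.5 kcal/mol; this step is itself among the 85 steps counted.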